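`O=c1o[cH:2][cH:3][cH:4][cH:7]1.C[Se][CH:6]=[CH2:1]`

The bonds to be made are C7-C1 and C2-C6 in `O=c1o[cH:2][cH:3][cH:4][cH:7]1.C[Se][CH:6]=[CH2:1]>>C[Se][C@H:6]1[C@H:2]2OC(=O)[C@H:7]([CH:4]=[CH:3]2)[CH2:1]1`. Nothing is lost from either molecule: the product holds every atom of both. As drawn, from left to right, this step is a Diels-Alder reaction of a 2-pyrone with an alkene.

On the left stands the pyrone, a six-membered ring built from the ring oxygen, a carbonyl carbon and the four ring carbons C2, C3, C4 and C7, in that sequence from the ring oxygen. Its second partner is methyl vinyl selenide, in which C1 and C6 share the alkene double bond. On the right stands one bicyclic lactone, in which C2 and C7 are joined by three bridges of two atoms each: the ring oxygen with the carbonyl carbon, C3 with C4, and C6 with C1. C1-C6 drops to a single bond, C3-C2 drops to a single bond and C7-C4 drops to a single bond, while C4-C3 rises to a double bond. C2 carries the ring oxygen, C7 carries the carbonyl carbon, C6 carries the methylseleno group, and C1 is a methylene end. In the product, C2, C6 and C7 are stereocentres, each bearing one hydrogen.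

Both levels are run on one set of geometries, from B3LYP-D3(BJ)/def2-SVP; each reaction energy is taken between the separate, relaxed molecules of the two sides; the energies are electronic, in the gas phase. This step's reaction energy reads -26.5 kcal/mol at M06-2X/def2-TZVP and -30.2 kcal/mol at ωB97M-V/def2-TZVP: the reaction energy shifts by -3.7 kcal/mol. For this class (317 counted steps), the shift has a median of -4.1 kcal/mol, eight of ten from -4.7 kcal/mol to -3.5 kcal/mol; this step is among those counted and lies inside that span. For a further step in this class, the reaction energy at ωB97M-V/def2-TZVP is estimated as the one at M06-2X/def2-TZVP less 4.1 kcal/mol, usually to within 0.6 kcal/mol, as far as that span reaches from the median; what the margin covers is the shift's spread among the counted steps, not the error of either level. On this step: -26.5 kcal/mol less 4.1 kcal/mol gives -30.6 kcal/mol; the value computed at ωB97M-V/def2-TZVP is -30.2 kcal/mol; the difference, 0.4 kcal/mol, is inside the margin.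

How often such an estimate holds was counted on some computed cases of the class; for further cases it may hold less often.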